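How high is the barrier for the motion we care about in this molecule? We start from the drawing and ask what it can tell us before any energy appears.

`O([CH3:7])[c:2]1[c:3]([cH:5]cc2c1cccc2CC)-[c:4]1[o:10]cc(C)[c:8]1[CH2:1][OH:11]`

The origin of the geometries and energies is OrbMol v2 (a neural network potential). We read a naphthalene whose outer ring carries an ethyl group and whose other ring holds a furan ring through the single bond C3-C4. That bond is the moving part, and both ring systems hang on it. No bond forms or breaks: this is a rotation around the bond between two aromatic rings, through the plane. The furan also carries a methyl group on the ring carbon beyond C8, and O11 sits on C1 as a hydroxyl group. The ethyl group stays far from the moving part, out on the outer ring, and we leave it there. Now we look at what each ring offers the other. Of the four atoms beside the axis, C5 bears a hydrogen, C2 bears a methoxy group, O10 is bare and C8 bears a methylene carbon. Going through the plane brings C2 past O10 and C5 past C8.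

The drawing leaves several things open. How far from the plane do the rings rest in the two minima, and how far do they get from it at the top? How tight does the methoxy group come to O10 as it goes by, and how tight do the hydrogens on C5 and C1 come to each other? Does the axis bond stretch on the way, or do the angles at C3 give way? Does the hydroxymethyl arm stay still? And do the two minima share one energy?

We take the shape first, point by point. The angle between the two ring planes moves from about 40° through 6° at the top of the barrier to about 40°. At the top of the barrier the dihedral angle C2-C3-C4-C8 comes to 175°. Where C2 passes O10, H7···O10 closes to 2.56 Å at the top of the barrier. At the top of the barrier, where C5 meets C8, H5···H1 is down to 2.05 Å. The angle C5-C3-C4 goes from 118° through 119° at the top of the barrier to 119°. C3-C4 is 1.47 Å at all three points. C8-C1 turns as well on the way, and the torsion C4-C8-C1-O11 is -61° at the top of the barrier.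

The potential approximates ωB97M-V/def2-TZVPD. Both forms carry the same bonds, and only their shape separates them. Energies are gas-phase electronic energy, measured from the starting minimum. The climb to the top costs us a barrier of 3.3 kcal/mol. A single starting conformer underlies the barrier. The second minimum sits 1.9 kcal/mol above the first. From the final form the molecule faces a barrier of 1.4 kcal/mol for the way back. Only this passage was computed, not the one that brings C2 past C8.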